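The question is which bonds differ between the two sides of this step: `CNC(=O)[CH2:3][CH2:6][O:5][C:8](SC)=[S:2]>>CNC(=O)[CH:3]=[CH2:6].CS[C:8](=[O:5])[SH:2]`.

As drawn, from left to right, this step is a Chugaev elimination.

On the left stands one molecule, `CNC(=O)[CH2:3][CH2:6][O:5][C:8](=[S:2])SC`. Two carbons, C3 and C6, link its methylamide group to O5: the amide carbonyl sits on C3, and O5 sits on C6, a methylene carbon. H3 is one of the two hydrogens on C3. Bonded to O5 is C8, the carbon of a thiocarbonyl group whose sulfur is S2 and which also bears a methylthio group. On the right stand two molecules. One, `[CH2:6]=[CH:3]C(=O)NC`, is an unsaturated amide. The other, `CS[C:8](=[O:5])[SH:2]`, has a carbonyl group, a thiol group and the methylthio group on one carbon, C8. One bond is new on the product side: H3-S2 forms, between the hydrogen from C3 and the thiocarbonyl sulfur. Two bonds are gone: H3-C3 breaks, and C6-O5 breaks, which separates the carbon chain of the amide from the fragment around C8. Among the bonds that remain, C3-C6 rises to a double bond, O5-C8 rises to a double bond, and C8-S2 drops to a single bond.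

Each reaction energy is the difference between the separate, relaxed molecules of the two sides: what the product side has, less what the reactant side has; energies, geometries and harmonic frequencies alike come from B3LYP-D3(BJ)/def2-SVP, gas phase; the class is one in which one molecule becomes two; each species counts as an ideal gas at 1 atm, 298.15 K. For this step the calculation gives a reaction energy of 16.6 kcal/mol in electronic energy and of -2.5 kcal/mol in free energy: its correction is -19.1 kcal/mol. -14.5 kcal/mol is the entropy term by itself: splitting one molecule into two trades vibration for translation and rotation; beside the entropy term stands -4.6 kcal/mol of zero-point energy and thermal enthalpy. Across all classes, over 8,144 computed steps in which one molecule becomes two (none larger than 24 non-hydrogen atoms), the corrections centre on a median of -15.1 kcal/mol, with four in five between -17.1 kcal/mol and -13.3 kcal/mol; a step of an unknown class can go by this: take 15.1 kcal/mol off its electronic reaction energy, give or take 2.0 kcal/mol. That margin comes from the steps counted, most of which lose a small molecule, and does not hold for every class: many steps that split a molecule take off about 18 kcal/mol. In this one class 152 steps are counted: median correction -18.1 kcal/mol, four fifths of them between -19.3 kcal/mol and -17.2 kcal/mol; this step lies inside that range. The finer rule puts the reaction energy in free energy of a further step of the class at its electronic reaction energy less 18.1 kcal/mol, margin 1.2 kcal/mol, as far as that range reaches from the median; the margins told here describe the correction's spread, not the reaction energy's accuracy. For this step the coarser estimate is 1.5 kcal/mol, the computed value -2.5 kcal/mol: 4.0 kcal/mol away, outside the coarser rule's margin of 2.0 kcal/mol. The class's rule yields 16.6 kcal/mol less 18.1 kcal/mol, that is -1.5 kcal/mol, and leaves 1.0 kcal/mol to the computed -2.5 kcal/mol: inside the class's margin of 1.2 kcal/mol; on this step the class's rule is the closer of the two.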